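`COC[C@@H:5]1[CH:3]=[CH:7][CH2:1][S:8]1(=O)=O>>COC/[CH:5]=[CH:3]/[CH:7]=[CH2:1].O=[S:8]=O`

`CC(C)(C)[C@@H:5]1[CH:3]=[CH:7][CH2:1][S:8]1(=O)=O>>CC(C)(C)/[CH:5]=[CH:3]/[CH:7]=[CH2:1].O=[S:8]=O`

Read from left to right, both reactions drawn here are of one class: each is a cheletropic loss of sulfur dioxide from a 3-sulfolene to a diene.

The ring stays the same in both reactions: each reactant is a five-membered cyclic sulfone built from four carbons and one sulfur. Going round it, S8 carries two doubly bonded oxygens and is joined to C5 and to C1, C5 is joined to C3, C3 is doubly bonded to C7, and C7 is joined to the methylene carbon C1. In both members two bonds break, C5-S8 and C1-S8, and S8 leaves the carbon chain with its two oxygens. No new bond joins atoms that were apart in the reactant; the remaining changes lie within the four-carbon chain. C5-C3 rises to a double bond, C7-C1 rises to a double bond, and C3-C7 drops to a single bond. The one group that is changed sits directly on C5, an atom that loses its bond to sulfur and also bears one hydrogen. In the methoxymethyl member this group is a methylene joined through oxygen to a methyl; in the tert-butyl member it is a quaternary carbon bearing three methyls. The products of each member are sulfur dioxide and an open-chain diene, with C1 as its unsubstituted methylene end, C5 as the end that keeps the group, and the C5-C3 double bond drawn trans.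

No lower barrier is named where the two lie within 1.0 kcal/mol; either member's barrier starts from the reactant at its lowest located minimum; both kinds of energy rest on the geometries computed at B3LYP-D3(BJ)/def2-SVP, and the harmonic frequencies are computed there too; every barrier below is computed at B3LYP-D3(BJ)/def2-SVP in the gas phase; a free energy here means 298.15 K and an ideal gas at 1 atm for every molecule. The methoxymethyl member comes to a barrier of 21.1 kcal/mol in electronic energy, the tert-butyl member to one of 18.3 kcal/mol, a gap of 2.8 kcal/mol with the tert-butyl member as the lower. In free energy the barrier is 17.4 kcal/mol for the methoxymethyl member and 14.9 kcal/mol for the tert-butyl member; the gap is 2.5 kcal/mol, and the lower barrier is the tert-butyl member's. Between electronic energy and free energy the two barriers move by -3.7 kcal/mol (the methoxymethyl member) and -3.4 kcal/mol (the tert-butyl member); with its sign, as the tert-butyl member's barrier less the methoxymethyl member's, the gap reads -2.8 kcal/mol and then -2.5 kcal/mol: a move of 0.3 kcal/mol. Over 397 counted pairs, made of 293 reactions of this class, the sizes of the moves have these medians: 2.5 kcal/mol for a barrier, 0.4 kcal/mol for a gap; for eight of ten gaps the move is 1.2 kcal/mol or less; of the 225 pairs whose gap is called in electronic energy, the order is kept in free energy by 179, turned round by none and too close to call for 46; this pair is one of those counted. Should a further pair of this class come up, the gap in free energy is estimated as the gap in electronic energy, plus or minus 1.2 kcal/mol in eight cases of ten; a barrier by itself moves by 2.5 kcal/mol in the median, at least twice as far as a gap (0.4 kcal/mol); these numbers are on the change of the kind of energy alone, not on how true the harmonic treatment is. Here the gap moves by 0.3 kcal/mol and so lies within the 1.2 kcal/mol that eight of ten keep; the order of the two holds, with the tert-butyl member the lower in electronic energy as in free energy.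

How often such an estimate holds was counted on some computed cases of the class; for further cases it may hold less often.

Outside that comparison, on the same geometries, the more reliable ωB97M-V/def2-TZVP gives electronic barriers of 33.9 kcal/mol for the methoxymethyl member and 31.0 kcal/mol for the tert-butyl member.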